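`c1ccc([C:8]#[N+:5][S-:7])cc1.C[C:6]#[C:4]CO>>C[c:6]1[s:7][n:5][c:8](-c2ccccc2)[c:4]1CO`

`c1ccc([C:8]#[N+:5][S-:7])cc1.CS[C:4]#[C:6]C>>CS[c:4]1[c:8](-c2ccccc2)[n:5][s:7][c:6]1C`

The pair shown is made of two reactions of a single class: each time, from left to right as drawn, a 1,3-dipolar cycloaddition of a nitrile sulfide to an alkyne.

The single change between the two reactions is the group on C4: a hydroxymethyl group in the hydroxymethyl member, a methylthio group in the methylthio member. On the left-hand side of each reaction stand two molecules. One, shared by both members, is the nitrile sulfide, in which C8 bears a phenyl ring and is triply bonded to N5, and N5, with its formal positive charge, is bonded to S7, with its formal negative charge. The other is an alkyne with a triple bond between C4 and C6 and a methyl group on C6. The right-hand side of each reaction is a single molecule with a five-membered ring. The ring atoms are S7, N5, C8, C4 and C6, and the formal charges are gone. The new bonds are C8-C4 and S7-C6. The triple bonds C8-N5 and C4-C6 are gone, and each of these atom pairs remains bonded within the ring. The changed group sits directly on C4, an atom whose bonds change: on the left-hand side on an alkyne carbon, on the right-hand side on a ring carbon between C8 and C6. The hydroxymethyl member joins it to C4 through its methylene carbon, the methylthio member through its sulfur atom.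

Two reaction energies within 1.0 kcal/mol of each other are too close to call; otherwise the more negative one is named as the lower; both reaction energies are defined alike: the difference between the separate, relaxed molecules of the two sides, with the left-hand side subtracted; the four numbers rest on the structures optimised at B3LYP-D3(BJ)/def2-SVP; neither the kind of energy nor the medium changes: each number is an electronic reaction energy in the gas phase.

At M06-2X/def2-TZVP, -77.1 kcal/mol is computed as the reaction energy of the hydroxymethyl member, -76.0 kcal/mol as that of the methylthio member: a difference of 1.1 kcal/mol, and the hydroxymethyl member lies lower.

Taken at ωB97M-V/def2-TZVP, the reaction energy is -84.4 kcal/mol in the hydroxymethyl member's case and -84.0 kcal/mol in the methylthio member's; the two differ by 0.4 kcal/mol: too close to call.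

The methylthio member's reaction energy less the hydroxymethyl member's equals the energy of an exchange on paper, in which the methylthio member's reaction runs forwards and the hydroxymethyl member's backwards.

Between M06-2X/def2-TZVP and ωB97M-V/def2-TZVP the shifts in reaction energy are -7.3 kcal/mol for the hydroxymethyl member, -8.0 kcal/mol for the methylthio member: the difference goes from +1.1 kcal/mol to +0.4 kcal/mol, a change of 0.7 kcal/mol.

From 325 reactions of this class 434 pairs were formed and counted: a pair's difference changes by a median of 0.2 kcal/mol, against 7.1 kcal/mol for a reaction energy alone, both as sizes; in eight pairs out of ten the change is 0.6 kcal/mol or less; 235 pairs can be ranked at M06-2X/def2-TZVP, and at ωB97M-V/def2-TZVP the ranking is unchanged in 222, reversed in none and lost, as too close, in 13; the pairs counted for the class include this pair.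

Looking ahead to the next pair of this class, take the difference as it stands at M06-2X/def2-TZVP and use that value at ωB97M-V/def2-TZVP: eight pairs out of ten stay within 0.6 kcal/mol; the ranking is kept in 222 of 235 ranked pairs; one reaction energy alone shifts by 7.1 kcal/mol in the median, at least double the 0.2 kcal/mol of a difference; the counts compare one setting with the other and give no verdict on either level.

This pair: a change of 0.7 kcal/mol in the difference, outside the 0.6 kcal/mol that covers eight pairs in ten; at M06-2X/def2-TZVP the lower reaction energy belongs to the hydroxymethyl member; at ωB97M-V/def2-TZVP the call is too close.

How often such an estimate holds was counted on some computed cases of the class; for further cases it may hold less often.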